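`Br[C:7]#[N+:3][O-:9].C/[CH:2]=[CH:1]\c1ccccc1Cl`

Take nothing on trust, and begin with the ring of atoms in which the bonds change: C7, N3, O9, C2 and C1, five atoms in all, in the reaction `Br[C:7]#[N+:3][O-:9].C/[CH:2]=[CH:1]\c1ccccc1Cl>>C[C@H:2]1[O:9][N:3]=[C:7](Br)[C@H:1]1c1ccccc1Cl`. As drawn, from left to right, this step is a 1,3-dipolar cycloaddition of a nitrile oxide to an alkene.

What can be read from the drawing alone? C7 carries the bromine and is joined to N3, and N3 is joined to O9, which bears the formal negative charge. On the other partner, C1 carries the chlorinated benzene ring and C2 carries the methyl group. C7-C1 forms and O9-C2 forms, so a ring closes, C7-N3 drops from a triple to a double bond, and C1-C2 drops to a single bond.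

The drawing says nothing of energy, so what has to be known? How high is the barrier? From which starting point is it counted? Does the figure stay put when the method changes? Each question needs its own answer, and a bare number answers none of them until its terms are stated. Here they are: the level is ωB97M-V/def2-TZVP//B3LYP-D3(BJ)/def2-SVP in the gas phase, the energies are given in electronic energy and a barrier is counted from the separated molecules, unless something else is named.

For this saddle point the calculation finds a barrier of 9.8 kcal/mol at ωB97M-V/def2-TZVP//B3LYP-D3(BJ)/def2-SVP in the gas phase, in electronic energy, above the separated molecules.

Are separated molecules the right zero, though? The two partners also form a complex at the reactant end of the path, and that minimum is a starting point of its own. The same saddle point carries a barrier of 15.6 kcal/mol at ωB97M-V/def2-TZVP//B3LYP-D3(BJ)/def2-SVP in the gas phase, in electronic energy, above the complex of the two partners.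

A careful reader now asks for the distance between the two zeros at the level that produced the geometries. Counted from the complex of the two partners the barrier in electronic energy at B3LYP-D3(BJ)/def2-SVP in the gas phase is 8.2 kcal/mol higher than counted from the separated molecules. Keep basis-set superposition in mind: with a double-zeta basis, partners that sit close use each other's basis functions, so the complex and the saddle point both come out a few kcal/mol too low relative to the separated molecules.

What becomes of the barrier when the geometries stay and the method changes? On the geometries optimised at B3LYP-D3(BJ)/def2-SVP, the saddle point's and those of the minima on both sides, the barrier in electronic energy above the separated molecules in the gas phase comes to 4.8 kcal/mol at B3LYP-D3(BJ)/def2-SVP, 6.8 kcal/mol at B3LYP-D3(BJ)/def2-TZVP, 7.5 kcal/mol at PBE0-D3(BJ)/def2-TZVP and 9.8 kcal/mol at ωB97M-V/def2-TZVP.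

Each entry can then be checked against the level of the geometries. Going from B3LYP-D3(BJ)/def2-SVP to B3LYP-D3(BJ)/def2-TZVP//B3LYP-D3(BJ)/def2-SVP, in electronic energy in the gas phase, raises the barrier, counted from the separated molecules, by 2.0 kcal/mol. Going from B3LYP-D3(BJ)/def2-SVP to PBE0-D3(BJ)/def2-TZVP//B3LYP-D3(BJ)/def2-SVP, in electronic energy in the gas phase, raises the barrier, counted from the separated molecules, by 2.7 kcal/mol.

One question remains: where does the step lead? It ends in the closed ring, with the bromine still on C7 and the methyl group still on C2.

The step has a reaction energy of -53.9 kcal/mol at ωB97M-V/def2-TZVP//B3LYP-D3(BJ)/def2-SVP in the gas phase, in electronic energy, between the minima at the two ends of the path.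

The path has a reaction energy of -44.1 kcal/mol at B3LYP-D3(BJ)/def2-SVP in the gas phase, in electronic energy, between the minima at the two ends of the path.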